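`CC(=O)[N-:8][N+:7](C)=[CH2:3].Fc1ccc([C:2]#[CH:1])cc1>>CC(=O)[N:8]1[N:7](C)[CH2:3][C:2](c2ccc(F)cc2)=[CH:1]1`

`CC(=O)[N-:8][N+:7](C)=[CH2:3].COB(OC)[C:2]#[CH:1]>>COB(OC)[C:2]1=[CH:1][N:8](C(C)=O)[N:7](C)[CH2:3]1`

The two reactions drawn here belong to one class: read from left to right, each is a 1,3-dipolar cycloaddition of an azomethine imine to an alkyne.

The single change between the two reactions is the group on C2 of the alkyne: the 4-fluorophenyl member has a benzene ring there, with fluorine on the ring carbon opposite the point of attachment, and the dimethoxyboryl member has a boron atom bearing two methoxy groups. The azomethine imine is the same molecule in both members. Its methylene carbon C3 is doubly bonded to N7, which carries a methyl group and a formal positive charge; N7 is joined to N8, which carries an acetyl group and a formal negative charge. In each alkyne, C1 is the terminal carbon and bears a hydrogen atom, and C2 is the inner carbon. In both members two bonds form, C3-C2 and N8-C1, and no bond breaks. The C3-N7 double bond drops to a single bond, and the C2-C1 triple bond drops to a double bond. The changed group stands directly on C2, an atom that gains a bond. Each product is a neutral five-membered ring of N8, N7, C3, C2 and C1 with its two nitrogen atoms adjacent. In this ring, C3 is a methylene carbon, N7 bears the methyl group, N8 bears the acetyl group, and C2 and C1 are joined by the ring's double bond, with the varied group on C2.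

The geometries come from B3LYP-D3(BJ)/def2-SVP for both levels; both members' barriers are counted from the separated molecules; which barrier is the lower is said only for gaps over 1.0 kcal/mol; the numbers compared are electronic energies in the gas phase.

The 4-fluorophenyl member's barrier stands at 8.5 kcal/mol and the dimethoxyboryl member's at 4.0 kcal/mol at B3LYP-D3(BJ)/def2-SVP, a gap of 4.5 kcal/mol with the dimethoxyboryl member as the lower.

At B3LYP-D3(BJ)/def2-TZVP the barrier is 12.1 kcal/mol for the 4-fluorophenyl member and 7.7 kcal/mol for the dimethoxyboryl member, a gap of 4.4 kcal/mol with the dimethoxyboryl member as the lower.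

Between B3LYP-D3(BJ)/def2-SVP and B3LYP-D3(BJ)/def2-TZVP the two barriers move by +3.6 kcal/mol (the 4-fluorophenyl member) and +3.7 kcal/mol (the dimethoxyboryl member); the gap, the dimethoxyboryl member's barrier less the 4-fluorophenyl member's, goes from -4.5 kcal/mol to -4.4 kcal/mol: a move of 0.1 kcal/mol.

Taking the counted pairs of the class together, 99 pairs of 121 reactions, the sizes of the moves have these medians: 3.6 kcal/mol for a barrier, 0.2 kcal/mol for a gap; for eight of ten gaps the move is 0.7 kcal/mol or less; of the 71 pairs whose gap is called at B3LYP-D3(BJ)/def2-SVP, the order at B3LYP-D3(BJ)/def2-TZVP is the same in 65, the reverse in 1 and too close to call in 5; this pair is one of those counted.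

As for a further pair of this class, the gap at B3LYP-D3(BJ)/def2-SVP carries over to B3LYP-D3(BJ)/def2-TZVP as it is, within 0.7 kcal/mol in eight cases of ten; a barrier by itself moves by 3.6 kcal/mol in the median, at least twice as far as a gap (0.2 kcal/mol); what is counted is what the change of level does to a pair's gap, not the error of either level.

This pair's gap moves by 0.1 kcal/mol, within the allowance of 0.7 kcal/mol; and the order stands: the lower barrier is the dimethoxyboryl member's at B3LYP-D3(BJ)/def2-SVP and at B3LYP-D3(BJ)/def2-TZVP.

How often such an estimate holds was counted on some computed cases of the class; for further cases it may hold less often.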